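The forecaster had before it the two drawn structures, the list of bonds that change, the method and the medium; it had no energy, no geometry and no bond order from the calculation. The reactant is `C[n:3]1[cH:8][cH:7][cH:1]c1N`, a five-membered ring with a methyl group on N3 and an amino group on the ring carbon next to N3. The product is `C[N:3]1[CH2:8][C-:7]=[CH:1][C+]1N`, drawn with a formal positive charge on the carbon that bears the amino group and a formal negative charge on C7. With labels the step reads `C[n:3]1c(N)[cH:1][cH:7][cH:8]1>>C[N:3]1[C+](N)[CH:1]=[C-:7][CH2:8]1`. H7 moves from one ring carbon to its neighbour: C7-H7 breaks and C8-H7 forms, so C8 ends as a methylene carbon. The three reacting atoms C7, H7 and C8 form a ring of three at the transition state.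

The forecaster reasoned that the migrating hydrogen would have to bridge both carbons, only partly bonded to each. It reasoned that the ring would give up its cyclic delocalisation in the same motion, and that a shift of this kind in a neutral closed-shell molecule should be poorly allowed thermally. The forecaster expected the barrier to be very high for these reasons. The forecaster thought that the two nitrogen atoms would steady the cationic carbon of the product somewhat, and that the carbanionic C7 would find no comparable support. It therefore expected the product to lie high above the reactant, and it expected a transition state that would look like the product. The hydrogen should then stand closer to C8 than to C7, with the breaking bond considerably stretched and the forming bond somewhat the shorter of the two.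

The geometry comes before the energy. The path starts with C7-H7 at 1.09 Å at the reactant end of the path and ends with C8-H7 at 1.11 Å at the product end of the path. At the saddle point the calculation gives lengths of 1.27 Å for C8-H7 and 1.38 Å for C7-H7 at the transition state. How far each bond has gone can be asked in bond orders as well; the bond orders are of Wiberg's kind, in the IAO basis and the charges are IAO charges, at B3LYP-D3(BJ)/def2-SVP. The bridging hydrogen shows a C8-H7 bond order of 0.51 at the transition state and a C7-H7 bond order of 0.39. In terms of progress, C8-H7 has covered 55% of the way to its product bond order, and C7-H7 has covered 60% of the way to its product bond order. The calculation adds that C7-H7 and C8-H7 are about equally far along at the transition state, and it assigns a synchronicity of 0.96 at the transition state. As to the course of the whole motion, along the path the bonds change in one stage. The charges locate the polarisation at the carbon that H7 leaves: the calculation gives C7 with a charge of -0.20 e at the reactant end of the path and then C7 with a charge of -0.34 e at the transition state.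

For the energies a convention is needed: the level is M06-2X/def2-TZVP//B3LYP-D3(BJ)/def2-SVP in the gas phase and the energies are given in electronic energy, unless something else is named; a barrier is counted from the minimum at the reactant end of the path. The calculation gives a barrier of 69.9 kcal/mol in electronic energy above the minimum at the reactant end of the path at M06-2X/def2-TZVP//B3LYP-D3(BJ)/def2-SVP in the gas phase. For the step as a whole it gives a reaction energy of 53.3 kcal/mol in electronic energy between the minima at the two ends of the path at M06-2X/def2-TZVP//B3LYP-D3(BJ)/def2-SVP in the gas phase.

The guesses can now be taken one by one. On the height of the saddle point, the blind forecast of 68.0 kcal/mol for the barrier in electronic energy above the minimum at the reactant end of the path at M06-2X/def2-TZVP//B3LYP-D3(BJ)/def2-SVP in the gas phase came out 1.9 kcal/mol too low, which counts as a hit. On the forming bond, the blind forecast of 1.30 Å for C8-H7 at the transition state came out 0.03 Å too long, which counts as a hit. On the breaking bond, the forecast of 1.38 Å for C7-H7 came out exactly right, which counts as a hit. On the position of the saddle point along the path, the blind forecast that the transition state would be late does not hold: this is a central transition state.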